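In the reaction as drawn, `[CH:8]#[N+:2][CH2-:3].CC(=O)N(C)C[C:9]#[CH:1]>>CC(=O)N(C)C[C:9]1=[CH:1][CH:8]=[N:2][CH2:3]1`, C8 bears one hydrogen, C3 bears two hydrogens, C1 bears one hydrogen, and C9 bears a methylene group that leads to an amide nitrogen. The step drawn here, read from left to right, is a 1,3-dipolar cycloaddition of a nitrile ylide to an alkyne. The ylide is a chain of three heavy atoms, with a triple bond from C8 to N2 and a single bond from N2 to C3; N2 carries the formal positive charge and C3 the formal negative charge. The alkyne is terminal: C1 is its end carbon, and the nitrogen reached from C9 through the methylene group also carries a methyl group and an acetyl group. Two bonds form, C8-C1 and C3-C9, each joining an end of the ylide to an end of the alkyne. C1-C9 drops to a double bond, and the carbon-nitrogen triple bond of the ylide becomes a double bond. The product holds a new five-membered ring of C9, C1, C8, N2 and C3, with no formal charge on any atom; C3 is now a ring methylene, and C9 bears the amide side chain. One level throughout, B3LYP-D3(BJ)/def2-SVP, geometries and harmonic frequencies included; 298.15 K, ideal gases at 1 atm each; in this class two molecules meet at the saddle point; each barrier is taken from the separated molecules. To reach a free energy of activation the electronic barrier is corrected for zero-point energy, for thermal enthalpy and, through minus the temperature times its change, for entropy. A correction of +12.3 kcal/mol leads from this step's barrier of 5.3 kcal/mol in electronic energy to 17.6 kcal/mol in free energy. At the saddle point the two partners travel and tumble as one body; the free motion that is lost shows in the entropy term, +11.6 kcal/mol by itself. 167 steps of the class are counted: their median correction is +12.6 kcal/mol, and four of five run from +11.6 kcal/mol to +13.7 kcal/mol; this step's correction lies inside that range. For a further step of the class: its electronic barrier plus 12.6 kcal/mol, margin 1.1 kcal/mol: enough in at least four of five counted steps. Applied here the rule yields 17.9 kcal/mol, the calculation 17.6 kcal/mol; that leaves 0.3 kcal/mol, which is inside the margin.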